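Look at the ring on the left of this reaction: `CC(=O)c1ccc([C:7]2=[CH:1][C@@H:4]([SiH3:3])[CH:2]=[CH:9]2)cc1>>CC(=O)c1ccc([C:7]2=[CH:9][C@H:2]([SiH3:3])[CH:4]=[CH:1]2)cc1`. C4 carries the silyl group and one hydrogen, and its ring neighbours are C1 and C2. The acetylphenyl group sits on C7, which is joined to C1 and C9, so C7 is two bonds from C4 and two bonds from C2. What has moved on the right? The silyl group now sits on C2, and the ring double bonds have new places.

As drawn, from left to right, this step is a [1,5]-sigmatropic shift of a silyl group around a cyclopentadiene ring.

Si3-C4 breaks and Si3-C2 forms. In the ring, C4-C1 rises to a double bond, and so does C9-C7, while C2-C9 drops to a single bond, and so does C7-C1.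

What would you expect from the drawing alone? The forecaster pictured silicon bridging C4 and C2 in the transition state. It reasoned that the long, polarizable silicon-carbon bond should make this shift cheaper than a hydrogen or alkyl shift. The forecaster argued that the aryl group should stabilize reactant and transition state alike. It expected the usual barrier for a silyl migration on a cyclopentadiene ring.

And the two sides of the reaction? The forecaster reasoned that the aryl group would again sit on an internal diene carbon. It judged the two ring parts to be mirror images. The forecaster thought the distant acetyl group could not tell the two sides apart, and it expected them to be equal in energy.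

Now for the energies. Energies are given in electronic energy at ωB97M-V/def2-TZVP//B3LYP-D3(BJ)/def2-SVP in the gas phase, unless something else is named, and a barrier is counted from the reactant at its lowest located minimum. How high is the climb? The calculation gives a barrier in electronic energy above the reactant at its lowest located minimum at ωB97M-V/def2-TZVP//B3LYP-D3(BJ)/def2-SVP in the gas phase that comes to 12.7 kcal/mol. The blind forecast of 14.0 kcal/mol for the barrier in electronic energy above the reactant at its lowest located minimum at ωB97M-V/def2-TZVP//B3LYP-D3(BJ)/def2-SVP in the gas phase was 1.3 kcal/mol too high, which counts as a hit.

Where does the count begin? The reactant at its lowest located minimum is one starting point, and the minimum at the reactant end of the path is another. Counting from that second point, you get a barrier in electronic energy above the minimum at the reactant end of the path at ωB97M-V/def2-TZVP//B3LYP-D3(BJ)/def2-SVP in the gas phase that comes to 12.5 kcal/mol.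

What happens when you keep the geometries and change the level? Keeping the structures of the saddle point and of the minima on both sides as B3LYP-D3(BJ)/def2-SVP gave them, the barrier in electronic energy above the reactant at its lowest located minimum in the gas phase is 14.3 kcal/mol at B3LYP-D3(BJ)/def2-SVP, 14.1 kcal/mol at B3LYP-D3(BJ)/def2-TZVP, 12.1 kcal/mol at M06-2X/6-31G(d), 11.6 kcal/mol at M06-2X/def2-TZVP and 12.7 kcal/mol at ωB97M-V/def2-TZVP. Stay with the same functional first: in electronic energy in the gas phase, the change from B3LYP-D3(BJ)/def2-SVP to B3LYP-D3(BJ)/def2-TZVP//B3LYP-D3(BJ)/def2-SVP moves the barrier, counted from the reactant at its lowest located minimum, by 0.1 kcal/mol, which counts as about the same. Switch the functional, and in electronic energy in the gas phase, the change from B3LYP-D3(BJ)/def2-SVP to M06-2X/6-31G(d)//B3LYP-D3(BJ)/def2-SVP lowers the barrier, counted from the reactant at its lowest located minimum, by 2.1 kcal/mol. With the other basis set, in electronic energy in the gas phase, the change from B3LYP-D3(BJ)/def2-SVP to M06-2X/def2-TZVP//B3LYP-D3(BJ)/def2-SVP lowers the barrier, counted from the reactant at its lowest located minimum, by 2.6 kcal/mol.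

So where does the step lead? The path ends with a -0.2 kcal/mol reaction energy in electronic energy between the minima at the two ends of the path at ωB97M-V/def2-TZVP//B3LYP-D3(BJ)/def2-SVP in the gas phase. The same path shows a -0.2 kcal/mol reaction energy in electronic energy between the minima at the two ends of the path at B3LYP-D3(BJ)/def2-SVP in the gas phase. The calculation also finds a 0.0 kcal/mol reaction energy in electronic energy between the separate, relaxed molecules of the two sides at ωB97M-V/def2-TZVP//B3LYP-D3(BJ)/def2-SVP in the gas phase. The blind forecast of 0.0 kcal/mol for the reaction energy in electronic energy between the separate, relaxed molecules of the two sides at ωB97M-V/def2-TZVP//B3LYP-D3(BJ)/def2-SVP in the gas phase was exactly right, which counts as a hit.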